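In `Clc1cccc([N:6]=[N+:4]=[N-:9])c1.C/[CH:1]=[CH:3]\C=O>>C[C@H:1]1[N:9]=[N:4][N:6](c2cccc(Cl)c2)[C@H:3]1C=O`, N6 carries the chlorophenyl ring. N4 stands in the middle of the nitrogen chain with a formal positive charge, and N9 stands at its end with a formal negative charge and no further group. On the other partner, C3 bears the carbonyl group and C1 bears the methyl group, and each of these two carbons keeps one hydrogen.

Which bonds must change? N6-C3 forms and N9-C1 forms, so both ends of the nitrogen chain become tied to the two carbons. C3-C1 drops to a single bond, and N6-N4 drops to a single bond. The product holds a ring of five atoms, running C1, N9, N4, N6, C3, and the methyl group and the carbonyl group remain on C1 and C3. The step drawn here, read from left to right, is a 1,3-dipolar cycloaddition of an azide to an alkene.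

Where do the structures for the energies come from? The saddle point and the minima on both sides were optimised at B3LYP-D3(BJ)/def2-SVP, and every other level named here is a single point on those geometries. At the saddle point the reacting atoms form a ring of five atoms. That leaves three open questions. How high is the barrier at each level? What does the reaction energy come to at each level? How far does each single point lie from the geometry's own level?

The barrier comes first. Energies are given in electronic energy at B3LYP-D3(BJ)/def2-SVP in the gas phase and a barrier is counted from the separated molecules, unless something else is named. For the geometry's own level, the calculation finds a barrier that comes to 13.2 kcal/mol above the separated molecules, in electronic energy at B3LYP-D3(BJ)/def2-SVP in the gas phase. The first single point yields a barrier that comes to 19.0 kcal/mol above the separated molecules, in electronic energy at B3LYP/6-31G(d)//B3LYP-D3(BJ)/def2-SVP in the gas phase. The second single point brings a barrier that comes to 15.0 kcal/mol above the separated molecules, in electronic energy at PBE0-D3(BJ)/def2-TZVP//B3LYP-D3(BJ)/def2-SVP in the gas phase. The third single point brings a barrier that comes to 17.7 kcal/mol above the separated molecules, in electronic energy at ωB97X-D/6-311+G(d,p)//B3LYP-D3(BJ)/def2-SVP in the gas phase.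

What separates the two sides of the step, once the ring is closed and the molecules are relaxed? The geometry's own level assigns the step a reaction energy of -23.9 kcal/mol between the separate, relaxed molecules of the two sides, in electronic energy at B3LYP-D3(BJ)/def2-SVP in the gas phase. The first single point assigns it a reaction energy of -17.8 kcal/mol between the separate, relaxed molecules of the two sides, in electronic energy at B3LYP/6-31G(d)//B3LYP-D3(BJ)/def2-SVP in the gas phase. From the second single point comes a reaction energy of -27.9 kcal/mol between the separate, relaxed molecules of the two sides, in electronic energy at PBE0-D3(BJ)/def2-TZVP//B3LYP-D3(BJ)/def2-SVP in the gas phase. From the third comes a reaction energy of -29.0 kcal/mol between the separate, relaxed molecules of the two sides, in electronic energy at ωB97X-D/6-311+G(d,p)//B3LYP-D3(BJ)/def2-SVP in the gas phase.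

That leaves the distance of each barrier from the geometry's own level, taken in the same order. For the first single point, in electronic energy in the gas phase, the change from B3LYP-D3(BJ)/def2-SVP to B3LYP/6-31G(d)//B3LYP-D3(BJ)/def2-SVP raises the barrier, counted from the separated molecules, by 5.8 kcal/mol. For the second, in electronic energy in the gas phase, the change from B3LYP-D3(BJ)/def2-SVP to PBE0-D3(BJ)/def2-TZVP//B3LYP-D3(BJ)/def2-SVP raises the barrier, counted from the separated molecules, by 1.8 kcal/mol. For the third, in electronic energy in the gas phase, the change from B3LYP-D3(BJ)/def2-SVP to ωB97X-D/6-311+G(d,p)//B3LYP-D3(BJ)/def2-SVP raises the barrier, counted from the separated molecules, by 4.5 kcal/mol.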